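The bonds to break in `C[C@H](Cc1ccccc1)[c:1]1[n:2][s:6][c:4](=O)[o:9]1>>C[C@H](Cc1ccccc1)[C:1]#[N+:2][S-:6].O=[C:4]=[O:9]` are C1-O9 and S6-C4, and the two others to watch are C1-N2 and C4-O9, which end with a new bond order on the right-hand side.

The step drawn here, read from left to right, is a loss of carbon dioxide from a 1,3,4-oxathiazol-2-one to a nitrile sulfide.

On the left stands one molecule, `C[C@H](Cc1ccccc1)[c:1]1[n:2][s:6][c:4](=O)[o:9]1`, built around a five-membered ring with one carbonyl group. Going round that ring by labels, C1 is joined to N2 and O9, N2 to S6, S6 to C4, and C4 back to O9. C4 is the carbonyl carbon, with S6 and O9 as its two ring neighbours. The carbonyl oxygen on C4 stays on C4 from one side of the arrow to the other.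

On the right stand two molecules, `C[C@@H]([C:1]#[N+:2][S-:6])Cc1ccccc1` and `O=[C:4]=[O:9]`. Carbon dioxide takes C4, O9 and the carbonyl oxygen. The nitrile sulfide takes C1, N2 and S6 as an open chain, with a formal positive charge on N2 and a formal negative charge on S6. No bond forms as drawn: the ring opens at C1-O9 and at S6-C4, and one molecule becomes two. The link between N2 and S6 stays in place, in the ring on the left and in the open chain on the right. C1-N2 ends as the triple bond of the nitrile sulfide. C4-O9 ends as one of the two double bonds of carbon dioxide.

Now for what the reacting atoms bear. The ring has one substituent, and it stands on C1. The carbon attached to C1 is a stereocentre carrying a hydrogen, a methyl group and a benzyl group. None of the bonds at that stereocentre is among those that change, and the labelled structures draw it with the same arrangement in the reactant and in the nitrile sulfide. N2, S6 and O9 carry no substituent at all, and C4 carries its carbonyl oxygen alone.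

How far a bond has come means the share that it has made of its change in Wiberg bond order between the path's two ends; energies are electronic, at B3LYP-D3(BJ)/def2-SVP, in the gas phase, counted from the minimum at the reactant end of the path.

The barrier comes to 32.8 kcal/mol, the reaction energy to +7.4 kcal/mol.

The saddle point in numbers: C1-O9 2.02 Å (bond order 0.28) and S6-C4 2.21 Å (bond order 0.52).

On the mean the two breaking bonds have come 62% of their way at the saddle point; the 44 steps of its class computed alike show a median of 62%, eight of ten between 61% and 63%: this step lies at that median.

Cut in two at their median reaction energy, +8.6 kcal/mol, these steps stand so: the less uphill half has its saddle points at a median of 62%, the other half at 62%: within a point of each other: in this class the two halves do not part; this step is of the less uphill half.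

Its class beside two others computed alike, in the order of their median reaction energies; each gives that median and the median of how far the bonds have come at the saddle points: 149 steps of the kind a 1,3-dipolar cycloaddition of a nitrile imine to an alkyne: -107.9 kcal/mol, 15%; 251 steps of the kind a [2+2] cycloaddition of two ketenes to a 4-alkylidene beta-lactone (the diketene type): -30.8 kcal/mol, 33%; this step's own class, 44 steps: +8.6 kcal/mol, 62%.

In 100 of every 100 steps of this step's class the bond that stands in C1-O9's place is further along at the saddle point than the one in S6-C4's, in 0 the other way round; in 0 the two are level or no call can be made; in this step C1-O9 is the further along.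

A next step of this step's class has one point to allow for around the class's median: eight of ten or more of its steps keep within that.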